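The bonds we have to account for sit in this reaction: `C/[N:1]=[N+:9](\C)[N-:3]C(=O)C(F)(F)F.C[C:7]#[CH:6]>>C[N:1]1[N:9](C)[N:3](C(=O)C(F)(F)F)[C:7](C)=[CH:6]1`. N1-C6 and N3-C7 form, and these are the two new bonds on the board. N1-N9 drops to a single bond, and C6-C7 goes from a triple bond to a double bond as drawn. Nothing on the board breaks outright. Going round the atoms we meet N1, N9, N3, C7 and C6, so a five-membered ring closes, with the three nitrogens in a row inside it.

Now we make one change. The partner with the triple bond is `[CH:6]#[C:7]C` in the methyl member and `[CH:6]#[C:7]Cl` in the chloro member, and `C/[N:1]=[N+:9](\C)[N-:3]C(=O)C(F)(F)F` stays the same in both. The group that varies stands directly on C7, one of the two carbons of the triple bond and the atom at one end of the new bond N3-C7. C6, at the end of N1-C6, carries a hydrogen in both members. The change therefore sits right on a reacting atom.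

That leaves us with a short list of questions. How high is the barrier in each member? How long is N3-C7 at the saddle point, with the change on its own carbon? What happens at N1-C6, one atom along? What charge sits on C7? And where does each reaction end?

A word on how we count: barriers are counted from the separated molecules; unless something else is named they are given in electronic energy, in the gas phase, at ωB97M-V/def2-TZVP//B3LYP-D3(BJ)/def2-SVP. In the calculation, from the methyl member to the chloro member the barrier in electronic energy above the separated molecules at ωB97M-V/def2-TZVP//B3LYP-D3(BJ)/def2-SVP in the gas phase goes up by 1.2 kcal/mol, from 12.7 kcal/mol to 13.9 kcal/mol.

Now the two saddle points, side by side. One note on vocabulary for what comes: the bond orders are of Wiberg's kind, in the IAO basis and the charges are IAO charges, at B3LYP-D3(BJ)/def2-SVP. With the computed structures in hand, we note that the transition state is early in both members.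

We begin at the carbon that carries the change, with N3-C7, and we take the charges on three of the reacting atoms along with it: the two members are about the same in the N3-C7 distance, the charge on N1, the charge on N3 and the charge on C6, all at the transition state. Then we walk one atom along to the other new bond: N1-C6 at the transition state of the chloro member, 2.10 Å, is longer than that bond at the transition state of the methyl member, 2.05 Å. How do the two new bonds stand inside each member? N1-C6 at the transition state of the methyl member, 2.05 Å, is shorter than N3-C7, 2.28 Å, and N3-C7 at the transition state of the chloro member, 2.27 Å, is longer than N1-C6, 2.10 Å.

Back to C7 itself, and the charge it carries at the saddle point: the charge on C7 at the transition state of the methyl member, 0.02 e, is more positive than that at the transition state of the chloro member, -0.09 e.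

Where does the step end? The reaction energy in electronic energy between the separate, relaxed molecules of the two sides at ωB97M-V/def2-TZVP//B3LYP-D3(BJ)/def2-SVP in the gas phase for the chloro member, -63.2 kcal/mol, is lower than that for the methyl member, -61.5 kcal/mol.

The calculation has a second pair of barriers for the board: the barrier in electronic energy above the separated molecules at B3LYP-D3(BJ)/def2-SVP in the gas phase for the methyl member, 6.0 kcal/mol, is lower than that for the chloro member, 8.3 kcal/mol.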